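On the alkyne side of `[CH:3]#[N+:1][CH2-:9].C[C:8]#[C:6]c1ccoc1>>C[C:8]1=[C:6](c2ccoc2)[CH:3]=[N:1][CH2:9]1`, C8 carries a methyl group and C6 carries a furan ring, joined through a ring carbon. In the other partner, N1 stands between C3, which bears one hydrogen, and the methylene end C9. Two bonds must form, C3-C6 and C9-C8. The product `CC1=C(c2ccoc2)C=NC1` holds a second five-membered ring beside the furan. The step drawn here, read from left to right, is a 1,3-dipolar cycloaddition of a nitrile ylide to an alkyne.

The forecaster judged the ylide to be a very reactive dipole with a bent geometry already close to the transition state. The two substituents on the internal alkyne were expected to add resistance. The methyl group was expected to blunt the acceptor character of the alkyne. The barrier should therefore rise a little and still stay low. The reaction was expected to be strongly downhill, since two pi bonds should be traded for two sigma bonds. The forecaster reasoned that lost conjugation between alkyne and furan would temper the release slightly, but that premise is mistaken, since the furan stays conjugated with the C6-C8 double bond in the product.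

Energies are given in electronic energy at ωB97M-V/def2-TZVP//B3LYP-D3(BJ)/def2-SVP in the gas phase, unless something else is named, and a barrier is counted from the separated molecules. The calculation gives a 12.3 kcal/mol barrier in electronic energy above the separated molecules at ωB97M-V/def2-TZVP//B3LYP-D3(BJ)/def2-SVP in the gas phase. The blind forecast of 9.0 kcal/mol for the barrier in electronic energy above the separated molecules at ωB97M-V/def2-TZVP//B3LYP-D3(BJ)/def2-SVP in the gas phase lies 3.3 kcal/mol under the calculated value.

The same saddle point carries other numbers in other kinds of energy. With zero-point energy included, the count comes to a 13.5 kcal/mol barrier in electronic energy with zero-point energy above the separated molecules at ωB97M-V/def2-TZVP//B3LYP-D3(BJ)/def2-SVP in the gas phase. The enthalpy of activation is the heat content of the saddle point relative to the starting point, meaning electronic energy plus zero-point and thermal energy. This quantity appears as a 12.9 kcal/mol barrier in enthalpy above the separated molecules at ωB97M-V/def2-TZVP//B3LYP-D3(BJ)/def2-SVP in the gas phase. The step to free energy then yields a 25.8 kcal/mol barrier in free energy (harmonic, 1 atm) above the separated molecules at ωB97M-V/def2-TZVP//B3LYP-D3(BJ)/def2-SVP in the gas phase. Going from electronic energy to free energy (harmonic, 1 atm) at B3LYP-D3(BJ)/def2-SVP in the gas phase raises the barrier, counted from the separated molecules, by 13.5 kcal/mol. The treatment of the low modes appears in a 25.8 kcal/mol barrier in free energy (low modes after Grimme, 1 atm) above the separated molecules at ωB97M-V/def2-TZVP//B3LYP-D3(BJ)/def2-SVP in the gas phase. A change of standard state gives a 23.9 kcal/mol barrier in free energy (low modes after Grimme, 1 M) above the separated molecules at ωB97M-V/def2-TZVP//B3LYP-D3(BJ)/def2-SVP in the gas phase.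

All of these start at the separated molecules. The minimum at the reactant end of the path is a second starting point, where the two partners form a complex. Counted from there, the climb is a 15.7 kcal/mol barrier in electronic energy above the complex of the two partners at ωB97M-V/def2-TZVP//B3LYP-D3(BJ)/def2-SVP in the gas phase. The corresponding free-energy count is a 17.7 kcal/mol barrier in free energy (low modes after Grimme, 1 M) above the complex of the two partners at ωB97M-V/def2-TZVP//B3LYP-D3(BJ)/def2-SVP in the gas phase.

The step ends in the product. The two sides differ by a reaction energy of -93.5 kcal/mol in electronic energy between the separate, relaxed molecules of the two sides at ωB97M-V/def2-TZVP//B3LYP-D3(BJ)/def2-SVP in the gas phase. The blind forecast of -68.0 kcal/mol for the reaction energy in electronic energy between the separate, relaxed molecules of the two sides at ωB97M-V/def2-TZVP//B3LYP-D3(BJ)/def2-SVP in the gas phase lies 25.5 kcal/mol over the calculated value. The path has a reaction energy of -90.0 kcal/mol in electronic energy between the minima at the two ends of the path at ωB97M-V/def2-TZVP//B3LYP-D3(BJ)/def2-SVP in the gas phase. The path also shows a reaction energy of -85.2 kcal/mol in electronic energy between the minima at the two ends of the path at B3LYP-D3(BJ)/def2-SVP in the gas phase.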